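Which bonds have to be made and which broken in `[N-:8]=[N+:4]=[O:1].COc1ccc([C:5]#[CH:6])cc1>>COc1ccc(-[c:5]2[o:1][n:4][n:8][cH:6]2)cc1`, and how high is the barrier of this step?

As drawn, from left to right, this step is a 1,3-dipolar cycloaddition of nitrous oxide to an alkyne. Two bonds have to be made, O1-C5 and N8-C6. No bond is broken outright: what gives way is multiplicity in bonds that stay in place. Take the partners one at a time. Nitrous oxide is a chain of three atoms, with O1 double-bonded to N4 and N4 double-bonded to N8. N4 carries the formal positive charge and N8 the formal negative charge. The alkyne holds the triple bond C5-C6. C6 is the terminal carbon and bears one hydrogen. C5 bears a benzene ring, and that ring carries a methoxy group at the para position. The oxygen end of the chain is joined to the carbon with the aryl group, and the nitrogen end to the carbon with the hydrogen. The O1-N4 double bond drops to a single bond, and the C5-C6 triple bond drops to a double bond. The new ring has five atoms, O1, N4, N8, C6 and C5, carries no formal charge, and holds the aryl group on C5 beside O1 and the hydrogen on C6 beside N8.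

Harmonic frequencies, geometries and energies all come from B3LYP-D3(BJ)/def2-SVP; ideal gases, 1 atm each, 298.15 K; both barriers are heights above the separated molecules; throughout this class two molecules meet at the saddle point. To the electronic barrier are added the changes in zero-point energy and thermal enthalpy and the entropy term, which is minus the temperature times the change in entropy. This step's correction, +10.7 kcal/mol, is the barrier in free energy, 33.5 kcal/mol, less the electronic barrier, 22.8 kcal/mol. By itself the entropy term is +10.8 kcal/mol: two molecules that moved freely are one unit at the saddle point, and that motion is now vibration. 119 steps counted for the class: a median correction of +11.0 kcal/mol, four in five between +10.5 kcal/mol and +12.3 kcal/mol; this step's correction lies inside that range. On a further step of the class add 11.0 kcal/mol to the electronic barrier and keep a margin of 1.3 kcal/mol: that held in at least four of five counted steps. Checked on this step itself: 33.8 kcal/mol from the rule, 33.5 kcal/mol from the calculation, a distance of 0.3 kcal/mol, inside the margin.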